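`C[C:6](O)=[O:8].[H]/N=[CH:3]/[O:4]C`

Four atoms make up the ring at the saddle point: C3, O4, C6 and O8. The two molecules that bring them are acetic acid, `C[C:6](O)=[O:8]`, and the methyl imidate `[H]/N=[CH:3]/[O:4]C`. In the acid, C6 is the carbonyl carbon and O8 the oxygen double-bonded to it. In the imidate, C3 carries the imine nitrogen, one hydrogen and the methoxy oxygen O4.

The product `[H]/N=[CH:3]/[O:8][C:6](C)(O)[O:4]C` shows what has to happen. O4-C6 forms, and the methoxy group ends up on the former carbonyl carbon. C3-O8 forms, and the acid's oxygen takes the place of the methoxy group on the imidate carbon. C3-O4 breaks. C6-O8 drops to a single bond. C6 then holds four single bonds: to its methyl group, its hydroxyl group, O4 and O8. The whole exchange is written as `C[C:6](O)=[O:8].[H]/N=[CH:3]/[O:4]C>>[H]/N=[CH:3]/[O:8][C:6](C)(O)[O:4]C`.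

The saddle point and the minima on both sides of it were optimised at B3LYP-D3(BJ)/def2-SVP; the other levels are single points on those structures. How high is the climb into this ring of four atoms? And how far apart are the barriers that the other levels give?

One convention comes before any energy: energies are given in electronic energy at B3LYP-D3(BJ)/def2-SVP in the gas phase, unless something else is named, and a barrier is counted from the separated molecules. For this exchange, the barrier in electronic energy above the separated molecules in the gas phase, always with the saddle point and the minima on both sides as optimised at B3LYP-D3(BJ)/def2-SVP, comes to 56.9 kcal/mol at B3LYP-D3(BJ)/def2-SVP, 62.2 kcal/mol at B3LYP/def2-SVP and 60.2 kcal/mol at M06-2X/def2-TZVP.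

Next come the shifts against the geometry's own level, starting with the level that has the same basis set: in electronic energy in the gas phase, the change from B3LYP-D3(BJ)/def2-SVP to B3LYP/def2-SVP//B3LYP-D3(BJ)/def2-SVP raises the barrier, counted from the separated molecules, by 5.2 kcal/mol. For the remaining level, in electronic energy in the gas phase, the change from B3LYP-D3(BJ)/def2-SVP to M06-2X/def2-TZVP//B3LYP-D3(BJ)/def2-SVP raises the barrier, counted from the separated molecules, by 3.2 kcal/mol.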